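`C[C:1](=[CH2:3])[C:5](F)=[CH2:7].COC(=O)OC[CH:6]=[O:4]`

Let me look at what is drawn. A methyl group sits on C1 and fluorine sits on C5, and those two carbons are bonded to each other. C3 is the methylene end on C1. C7 is the methylene end on C5. In the other molecule, C6 is the aldehyde carbon and O4 is its oxygen. Next to C6 stands a methylene group that bears a carbonate group.

Here is the reaction: `C[C:1](=[CH2:3])[C:5](F)=[CH2:7].COC(=O)OC[CH:6]=[O:4]>>COC(=O)OC[C@H:6]1[CH2:3][C:1](C)=[C:5](F)[CH2:7][O:4]1`. Two bonds form: C3-C6 and C7-O4. C6-O4 drops to a single bond. C3-C1 drops to a single bond. C5-C7 drops to a single bond. C1-C5 rises to a double bond. The product ring holds six atoms: C6, C3, C1, C5, C7 and O4.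

The step drawn here, read from left to right, is a hetero-Diels-Alder reaction of a diene with a heterodienophile.

What would one expect from these structures? The forecaster reasoned that the aldehyde is unactivated and aliphatic. It expected the barrier to exceed that of an all-carbon case with an activated alkene. Fluorine on C5 should do little to speed the reaction. For the energy of the whole step, the forecaster reasoned that pi bonds are traded for two sigma bonds. It thought the carbonyl pi bond costly to give up. It expected less energy released than in all-carbon counterparts. Fluorine and methyl on the product alkene should change little.

Now I need numbers, so I fix the convention: unless the sentence names something else, read every energy as electronic energy at ωB97M-V/def2-TZVP on geometries from B3LYP-D3(BJ)/def2-SVP in the gas phase and every barrier as measured from the separated molecules.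

The calculation finds a barrier that comes to 24.5 kcal/mol above the separated molecules, in electronic energy at ωB97M-V/def2-TZVP//B3LYP-D3(BJ)/def2-SVP in the gas phase. The blind forecast of 27.0 kcal/mol for the barrier in electronic energy above the separated molecules at ωB97M-V/def2-TZVP//B3LYP-D3(BJ)/def2-SVP in the gas phase was 2.5 kcal/mol too high.

Where do I count from? So far I have used the separated molecules. The two partners also form a complex, and that gives me a second zero. From there I get a barrier that comes to 27.6 kcal/mol above the complex of the two partners, in electronic energy at ωB97M-V/def2-TZVP//B3LYP-D3(BJ)/def2-SVP in the gas phase. I check the distance between the two zeros: counted from the complex of the two partners the barrier in electronic energy at B3LYP-D3(BJ)/def2-SVP in the gas phase is 4.4 kcal/mol higher than counted from the separated molecules. The depth of the complex is no sharp number here: in a double-zeta basis close partners borrow each other's basis functions, and that lowers both the complex and the transition state by a few kcal/mol against the separated molecules.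

Next I keep the structures and change the method. Level after level on the same structures (the saddle point and the minima on both sides, from B3LYP-D3(BJ)/def2-SVP), the barrier in electronic energy above the separated molecules in the gas phase reads 18.3 kcal/mol at B3LYP-D3(BJ)/def2-SVP, 22.3 kcal/mol at B3LYP-D3(BJ)/def2-TZVP, 24.9 kcal/mol at M06-2X/def2-TZVP, 19.4 kcal/mol at PBE0-D3(BJ)/def2-TZVP and 24.5 kcal/mol at ωB97M-V/def2-TZVP. I take the shifts one at a time. Set against B3LYP-D3(BJ)/def2-SVP, B3LYP-D3(BJ)/def2-TZVP//B3LYP-D3(BJ)/def2-SVP raises the barrier, counted from the separated molecules, by 4.0 kcal/mol; both barriers are in electronic energy in the gas phase. Then set against B3LYP-D3(BJ)/def2-SVP, M06-2X/def2-TZVP//B3LYP-D3(BJ)/def2-SVP raises the barrier, counted from the separated molecules, by 6.6 kcal/mol; both barriers are in electronic energy in the gas phase. Also, set against B3LYP-D3(BJ)/def2-SVP, PBE0-D3(BJ)/def2-TZVP//B3LYP-D3(BJ)/def2-SVP raises the barrier, counted from the separated molecules, by 1.1 kcal/mol; both barriers are in electronic energy in the gas phase.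

Now I go to where the step leads. The path has a reaction energy of -22.7 kcal/mol between the minima at the two ends of the path, in electronic energy at B3LYP-D3(BJ)/def2-SVP in the gas phase. It also has a reaction energy of -23.5 kcal/mol between the minima at the two ends of the path, in electronic energy at ωB97M-V/def2-TZVP//B3LYP-D3(BJ)/def2-SVP in the gas phase. The step has a reaction energy of -27.7 kcal/mol between the separate, relaxed molecules of the two sides, in electronic energy at ωB97M-V/def2-TZVP//B3LYP-D3(BJ)/def2-SVP in the gas phase. The blind forecast of -21.0 kcal/mol for the reaction energy in electronic energy between the separate, relaxed molecules of the two sides at ωB97M-V/def2-TZVP//B3LYP-D3(BJ)/def2-SVP in the gas phase was 6.7 kcal/mol too high.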